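`OC[C:2]([CH2:9][O:5][CH:8]=[CH2:7])=[CH2:1]`

What does it do to this rearrangement when the group on C2 is a 3-cyanophenyl group in place of a hydroxymethyl group?

That one group is the single change between the two structures: `[CH2:7]=[CH:8][O:5][CH2:9][C:2](=[CH2:1])CO` carries a hydroxymethyl group on C2, and `C=COCC(=C)c1cccc(C#N)c1` carries a 3-cyanophenyl group there. Nothing else differs.

Let us read the step from the structures. In both, C1 is a methylene end double-bonded to C2, C2 is joined to C9, C9 to O5, O5 to C8, and C8 is double-bonded to C7. C7-C1 forms and O5-C9 breaks. C8-O5 rises to a double bond, and C9-C2 rises to a double bond. C7-C8 drops to a single bond, and C2-C1 drops to a single bond. The reacting atoms form a ring of six atoms, and in each member that ring has the shape of a boat at the transition state.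

Now, where does the group sit? C2 lies in that ring, and no bond forms or breaks at C2 itself. It stands next to C1, the atom that takes the new bond, and next to C9, the atom that gives up O5. So two questions are open. Does the barrier move when the group is swapped, and in which direction? And what differs at the transition state?

Energies are given in electronic energy at ωB97M-V/def2-TZVP//B3LYP-D3(BJ)/def2-SVP in the gas phase, unless something else is named, and a barrier is counted from the reactant at its lowest located minimum. In the calculation, going from the hydroxymethyl member to the 3-cyanophenyl member lowers the barrier in electronic energy above the reactant at its lowest located minimum at ωB97M-V/def2-TZVP//B3LYP-D3(BJ)/def2-SVP in the gas phase by 2.0 kcal/mol, from 36.8 kcal/mol to 34.8 kcal/mol.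

Set the two transition states side by side, one bond at a time. By bond order is meant the Wiberg bond order in the IAO basis, at B3LYP-D3(BJ)/def2-SVP. Start with O5-C9, the bond that breaks, as it is the bond at C9. O5-C9 at the transition state of the 3-cyanophenyl member, 1.93 Å, is shorter than that bond at the transition state of the hydroxymethyl member, 1.99 Å. Then the new bond, at C1: C7-C1 at the transition state of the 3-cyanophenyl member, 2.37 Å, is shorter than that bond at the transition state of the hydroxymethyl member, 2.45 Å.

Which of the two has come further within each member? At the transition state of the hydroxymethyl member, C7-C1 is less advanced than O5-C9, and at the transition state of the 3-cyanophenyl member, O5-C9 is further along than C7-C1. How far have they come on average? The mean share of their change in bond order that the two forming and breaking bonds have made at the transition state of the hydroxymethyl member, 44%, and that at the transition state of the 3-cyanophenyl member, 44%, are about the same. How evenly do they change? The synchronicity at the transition state of the hydroxymethyl member, 0.65, is smaller than that at the transition state of the 3-cyanophenyl member, 0.73. As for the place of the saddle point along the path, the transition state is central in both members.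

The step ends at `C=C(CO)CCC=O` and `C=C(CCC=O)c1cccc(C#N)c1`, and for these two ends the reaction energy in electronic energy between the separate, relaxed molecules of the two sides at ωB97M-V/def2-TZVP//B3LYP-D3(BJ)/def2-SVP in the gas phase for the hydroxymethyl member, -19.1 kcal/mol, and that for the 3-cyanophenyl member, -18.2 kcal/mol, are about the same. The barriers have a second pair of values as well: the barrier in electronic energy above the reactant at its lowest located minimum at B3LYP-D3(BJ)/def2-SVP in the gas phase for the 3-cyanophenyl member, 29.4 kcal/mol, is lower than that for the hydroxymethyl member, 30.5 kcal/mol.

And the O5-C9 distance at the transition state, beside the barrier?

In this pair the lower barrier in electronic energy above the reactant at its lowest located minimum at ωB97M-V/def2-TZVP//B3LYP-D3(BJ)/def2-SVP in the gas phase goes with the shorter O5-C9 distance at the transition state.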